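Notes to self, bonds to keep straight in the reaction as drawn, `Br[C:8]#[N+:6][O-:3].CO[C:9](C)=[CH2:4]>>CO[C@@:9]1(C)[C:8](Br)=[N:6][O:3][CH2:4]1`: C8-C9 and O3-C4 are the two that form. No bond is drawn as breaking outright. C9-C4 drops to a single bond, and C8-N6 is drawn triple on the left and double on the right. Reading the atoms: O3 and C8 are the two ends of the three-atom chain through N6, with bromine on C8. C9 carries a methoxy group and a methyl group, and C4 is a methylene end. So C8 joins C9 and O3 joins C4. The product, `CO[C@]1(C)CON=C1Br`, has a ring of five atoms.

As drawn, from left to right, this step is a 1,3-dipolar cycloaddition of a nitrile oxide to an alkene.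

Open questions for later me. How high is the barrier of this step, and what does "the barrier" even mean when one saddle point can be quoted as several numbers? How far does the number move from one kind of energy to the next? How far does it move when the geometries stay and the level changes? Where does the step end up?

Reference convention for these notes: the setting, unless another is named: electronic energy, ωB97M-V/def2-TZVP//B3LYP-D3(BJ)/def2-SVP, the gas phase, with a barrier measured from the separated molecules.

In bare electronic energy, the saddle point stands at a barrier that comes to 16.1 kcal/mol in electronic energy above the separated molecules at ωB97M-V/def2-TZVP//B3LYP-D3(BJ)/def2-SVP in the gas phase.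

Next kind of energy: with zero-point energy in, the calculation has a barrier that comes to 16.6 kcal/mol in electronic energy with zero-point energy above the separated molecules at ωB97M-V/def2-TZVP//B3LYP-D3(BJ)/def2-SVP in the gas phase.

The enthalpy of activation is the heat taken up at constant pressure in going from the separated molecules to the saddle point.

For this step that is a barrier that comes to 15.8 kcal/mol in enthalpy above the separated molecules at ωB97M-V/def2-TZVP//B3LYP-D3(BJ)/def2-SVP in the gas phase.

Free energy comes next, and the harmonic treatment gives a barrier that comes to 28.7 kcal/mol in free energy (harmonic, 1 atm) above the separated molecules at ωB97M-V/def2-TZVP//B3LYP-D3(BJ)/def2-SVP in the gas phase.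

Treating the low modes after Grimme brings a barrier that comes to 28.6 kcal/mol in free energy (low modes after Grimme, 1 atm) above the separated molecules at ωB97M-V/def2-TZVP//B3LYP-D3(BJ)/def2-SVP in the gas phase.

The standard state is the last thing to change on this side of the notes.

Switched over, the harmonic treatment gives a barrier that comes to 26.8 kcal/mol in free energy (harmonic, 1 M) above the separated molecules at ωB97M-V/def2-TZVP//B3LYP-D3(BJ)/def2-SVP in the gas phase.

With the low modes after Grimme as well, the number to remember is a barrier that comes to 26.7 kcal/mol in free energy (low modes after Grimme, 1 M) above the separated molecules at ωB97M-V/def2-TZVP//B3LYP-D3(BJ)/def2-SVP in the gas phase.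

Now the geometries stay put and the level changes.

With the saddle point and the minima on both sides kept as optimised at B3LYP-D3(BJ)/def2-SVP, the barrier in electronic energy above the separated molecules in the gas phase comes to 10.5 kcal/mol at B3LYP-D3(BJ)/def2-SVP, 13.2 kcal/mol at PBE0-D3(BJ)/def2-TZVP, 15.9 kcal/mol at ωB97X-D/def2-SVP and 16.1 kcal/mol at ωB97M-V/def2-TZVP.

Against the geometry's own level, from B3LYP-D3(BJ)/def2-SVP to PBE0-D3(BJ)/def2-TZVP//B3LYP-D3(BJ)/def2-SVP the barrier, counted from the separated molecules, rises by 2.7 kcal/mol; both barriers are in electronic energy in the gas phase.

The other comparison of that kind: from B3LYP-D3(BJ)/def2-SVP to ωB97X-D/def2-SVP//B3LYP-D3(BJ)/def2-SVP the barrier, counted from the separated molecules, rises by 5.4 kcal/mol; both barriers are in electronic energy in the gas phase.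

Last question, where the step leads.

The step shows a reaction energy that comes to -38.6 kcal/mol in electronic energy between the minima at the two ends of the path at B3LYP-D3(BJ)/def2-SVP in the gas phase.

The path ends with a reaction energy that comes to -47.7 kcal/mol in electronic energy between the minima at the two ends of the path at ωB97M-V/def2-TZVP//B3LYP-D3(BJ)/def2-SVP in the gas phase.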